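Let us begin with what the forecaster could see, and what it could not: it had the structures, the bonds that change, the level and the medium, and it had not one number from the calculation. You start from the same place, with this reaction: `C[C:9](C)=[S+:8][O-:5].CC[C:6](C(=O)OC)=[CH2:7]>>CC[C@@:6]1(C(=O)OC)[C:9](C)(C)[S:8][O:5][CH2:7]1`.

The step drawn here, read from left to right, is a 1,3-dipolar cycloaddition of a sulfine (a thiocarbonyl oxide) to an alkene.

Partner A is `C[C:9](C)=[S+:8][O-:5]`, which bears O5, S8 and C9, and partner B is `[CH2:7]=[C:6](CC)C(=O)OC`, which bears C6 and C7.

What can you read off the drawing? In partner A, C9 carries two methyl groups and S8 sits between C9 and O5. In partner B, C6 carries an ethyl group and the ester group, and C7 is a bare methylene end. Two bonds form, C9-C6 and O5-C7, and they close a five-membered ring of C6, C7, O5, S8 and C9.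

So what did the forecaster make of this? It reasoned that C9-C6 would stay long at the saddle point because that contact joins two carbons that each become quaternary. The forecaster reasoned that the ester group should polarize the alkene so that C7 would be the carbon most willing to accept a bond. It expected O5-C7 to be the shorter contact for that reason. The saddle point should be central, with both bonds partly made. And the height of the climb? The forecaster judged the sulfine a reactive dipole and the alkene electron-poor, and it reasoned that both should keep the barrier down. The forecaster reasoned that two things should push it up again: the loss of conjugation at the alkene and the awkward C9-C6 contact.

Now take the calculation, one item at a time. The path has a single stage. The saddle point is endo, with the ester carbonyl group s-trans to the reacting C6-C7 double bond and the reacting atoms in a ring of five atoms, and it has a single imaginary frequency of 475i cm-1.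

How long is the carbon-carbon contact there? The optimised structure has C9-C6 at 2.56 Å at the transition state. The forecast of 2.55 Å for C9-C6 was 0.01 Å too short, which counts as a hit.

Turn to the oxygen end, where the same structure has O5-C7 at 1.84 Å. The forecast of 2.05 Å for O5-C7 was 0.21 Å too long. For scale, the path closes with C9-C6 at 1.58 Å at the product end of the path and O5-C7 at 1.43 Å.

How far have the bonds come in electronic terms? For this question, charges are IAO charges and bond orders are Wiberg bond orders in the IAO basis, at B3LYP-D3(BJ)/def2-SVP. The two new contacts carry a bond order of 0.26 for C9-C6 at the transition state and a bond order of 0.52 for O5-C7. C9-C6 stands at 28% of its change in bond order, and O5-C7 stands at 54% of its change in bond order. On average the two forming bonds stand at 41% of their change in bond order. As for the look of the saddle point, the blind forecast that the transition state would be central holds: the saddle point is central. At the transition state, C9-C6 is less advanced than O5-C7. Along the imaginary mode, C9-C6 makes up 23% of the stretching of the two forming bonds in the imaginary mode, and O5-C7 makes up 77% of the stretching of the two forming bonds in the imaginary mode. The three bonds already present carry a bond order of 1.31 for C9-S8 at the transition state, a bond order of 1.34 for C6-C7 and a bond order of 1.06 for S8-O5.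

Which way has charge moved by this point? Partner A has given up 0.05 e of charge at the transition state, and partner B has taken up 0.05 e of charge at the transition state. Take O5 as an example: the path opens with O5 with a charge of -0.80 e at the reactant end of the path and arrives at O5 with a charge of -0.63 e at the transition state. And the frontier orbitals? The gap from the HOMO of partner A to the LUMO of partner B at B3LYP-D3(BJ)/def2-SVP, 5.1 eV, is smaller than the gap from the HOMO of partner B to the LUMO of partner A at B3LYP-D3(BJ)/def2-SVP, 5.7 eV.

That leaves the energy. Before you read any figure, note that what follows is electronic energy at ωB97M-V/def2-TZVP on geometries from B3LYP-D3(BJ)/def2-SVP in the gas phase wherever nothing else is named, with each barrier counted from the separated molecules.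

What does the whole step deliver? Closing the ring gives a reaction energy in electronic energy between the separate, relaxed molecules of the two sides at ωB97M-V/def2-TZVP//B3LYP-D3(BJ)/def2-SVP in the gas phase that comes to -27.2 kcal/mol.

What does it cost to bend the two molecules into shape on the way? The electronic distortion energy of partner A at B3LYP-D3(BJ)/def2-SVP in the gas phase, 17.1 kcal/mol, is larger than that of partner B, 12.5 kcal/mol. Set against that stands an electronic interaction energy of -21.1 kcal/mol between the two distorted partners at the transition state at B3LYP-D3(BJ)/def2-SVP in the gas phase. The 17.1 kcal/mol of electronic energy to distort partner A, the 12.5 kcal/mol of electronic energy to distort partner B and the electronic interaction energy of -21.1 kcal/mol between them add up to the barrier of 8.5 kcal/mol in electronic energy above the separated molecules at B3LYP-D3(BJ)/def2-SVP in the gas phase.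

That brings you to the climb itself, with a 21.0 kcal/mol barrier in electronic energy above the separated molecules at ωB97M-V/def2-TZVP//B3LYP-D3(BJ)/def2-SVP in the gas phase. The blind forecast of 16.5 kcal/mol for the barrier in electronic energy above the separated molecules at ωB97M-V/def2-TZVP//B3LYP-D3(BJ)/def2-SVP in the gas phase was 4.5 kcal/mol too low.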